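`CC(C)(C)C1([S@@H+:8][SiH2-:4])CC1>>CC(C)(C)C1([S:8][SiH3:4])CC1`

`CCCC1([S@H+:8][SiH2-:4])CC1>>CCCC1([S:8][SiH3:4])CC1`

Each of the two reactions drawn here, read from left to right, is a shift of a hydrogen from sulfur to silicon in the Lewis adduct of a silylene with a single thiol molecule, the second half of the insertion into the S-H bond, computed in the gas phase.

The tert-butyl member and the propyl member share one reacting unit: a cyclopropane ring, one carbon of which bears the sulfur atom S8, and S8 is bonded in turn to the silicon atom Si4. In each reactant, S8 holds the hydrogen H8 and a formal positive charge, while Si4 holds two other hydrogens and a formal negative charge. In both reactions the S8-H8 bond breaks and the Si4-H8 bond forms, in the same step. The one group that is changed stands on the ring carbon bonded to S8: a tert-butyl group in the tert-butyl member, a propyl group in the propyl member. That ring carbon lies next to S8 and neither gains nor loses a bond. Each product carries no formal charges: S8 links the ring carbon to Si4, and Si4 bears three hydrogens, the former H8 among them.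

A gap is called only where it is larger than 1.0 kcal/mol; the barriers are given in electronic energy, all of them at B3LYP-D3(BJ)/def2-SVP; each structure is the one optimised in the gas phase, with the solvent model added by a single-point calculation; the zero of both barriers is the reactant at its lowest located minimum. The barriers in the gas phase are 17.5 kcal/mol for the tert-butyl member and 15.2 kcal/mol for the propyl member; between the two lies a gap of 2.3 kcal/mol, the propyl member being the lower. For the tert-butyl member the barrier in a conductor-like polarizable continuum model of toluene is 19.4 kcal/mol, for the propyl member it is 17.6 kcal/mol; the gap is 1.8 kcal/mol, and the lower barrier is the propyl member's. With the change of medium the tert-butyl member's barrier moves by +1.9 kcal/mol and the propyl member's by +2.4 kcal/mol; the gap between the two, counted as the propyl member's barrier less the tert-butyl member's, changes from -2.3 kcal/mol to -1.8 kcal/mol, by 0.5 kcal/mol. Across 123 counted pairs of 117 reactions in this class, a gap moves by 0.2 kcal/mol in the median where a barrier moves by 2.1 kcal/mol (sizes alone), and by 0.4 kcal/mol or less in eight pairs of ten; of the 50 pairs whose gap is called in the gas phase, the order in the conductor-like model of toluene is the same in 43, the reverse in none and too close to call in 7; the class's count takes in this pair too. Turning to a further pair of the class, the gap in the conductor-like model of toluene is estimated as the gap in the gas phase, plus or minus 0.4 kcal/mol in eight cases of ten; against a gap's 0.2 kcal/mol, a barrier's own median move is 2.1 kcal/mol: twice as much or more; how true the continuum model is lies outside these numbers. This pair's own move of the gap, 0.5 kcal/mol, lies beyond the 0.4 kcal/mol that covers eight cases of ten; and the order stands: the lower barrier is the propyl member's in the gas phase and in the conductor-like model of toluene.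

How often such an estimate holds was counted on some computed cases of the class; for further cases it may hold less often.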